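The ring of atoms in which the bonds change belongs to the reaction `C/[CH:9]=[CH:4]/[CH:7]=[CH2:6].c1coc(C[CH:1]=[O:8])n1>>C[C@H:9]1[CH:4]=[CH:7][CH2:6][C@H:1](Cc2ncco2)[O:8]1`. At the saddle point it has six members: C1, O8, C9, C4, C7 and C6. As drawn, from left to right, this step is a hetero-Diels-Alder reaction of a diene with a heterodienophile. The diene `[CH2:6]=[CH:7]/[CH:4]=[CH:9]/C` carries a methyl group on C9, and its other end, C6, is a methylene end. In `[O:8]=[CH:1]Cc1ncco1` the carbon-oxygen double bond C1-O8 is the heterodienophile, and C1 is joined through a methylene group to a ring of five atoms. Two bonds form: C6-C1 and C9-O8. C1-O8 drops to a single bond, C6-C7 and C4-C9 drop to single bonds, and C7-C4 rises to a double bond. The product `C[C@H:9]1[CH:4]=[CH:7][CH2:6][C@H:1](Cc2ncco2)[O:8]1` has a ring of six atoms, in which O8 is bonded to both C1 and C9.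

The exo saddle point and the minima on both sides were optimised at B3LYP-D3(BJ)/def2-SVP, in gas phase; the other levels here are single points on those geometries. How high is the barrier, and how far does the number differ from level to level? Unless something else is named, barriers are counted from the separated molecules and given in electronic energy, in the gas phase, at B3LYP-D3(BJ)/def2-SVP. The levels are taken one basis set after another. In electronic energy in the gas phase, the change from B3LYP-D3(BJ)/def2-SVP to B3LYP-D3(BJ)/6-31G(d)//B3LYP-D3(BJ)/def2-SVP moves the barrier, counted from the separated molecules, by 0.4 kcal/mol: the two values count as about the same. For the second single point, in electronic energy in the gas phase, the change from B3LYP-D3(BJ)/def2-SVP to B3LYP-D3(BJ)/def2-TZVP//B3LYP-D3(BJ)/def2-SVP raises the barrier, counted from the separated molecules, by 4.5 kcal/mol.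

The barriers themselves come next, in the same order of levels, with the geometry's own level at the head. For this exo saddle point, with the saddle point and the minima on both sides kept as optimised at B3LYP-D3(BJ)/def2-SVP, the barrier in electronic energy above the separated molecules in the gas phase comes to 14.3 kcal/mol at B3LYP-D3(BJ)/def2-SVP, 13.9 kcal/mol at B3LYP-D3(BJ)/6-31G(d) and 18.8 kcal/mol at B3LYP-D3(BJ)/def2-TZVP.

What of the other end of the path, the product against the two starting molecules? The step carries a -28.9 kcal/mol reaction energy at B3LYP-D3(BJ)/def2-SVP in the gas phase, in electronic energy, between the separate, relaxed molecules of the two sides. Next comes a -28.9 kcal/mol reaction energy at B3LYP-D3(BJ)/6-31G(d)//B3LYP-D3(BJ)/def2-SVP in the gas phase, in electronic energy, between the separate, relaxed molecules of the two sides. The remaining single point gives a -21.5 kcal/mol reaction energy at B3LYP-D3(BJ)/def2-TZVP//B3LYP-D3(BJ)/def2-SVP in the gas phase, in electronic energy, between the separate, relaxed molecules of the two sides. Outside that comparison, ωB97M-V/def2-TZVP, which benchmarks usually find more accurate, gives this step a barrier of 20.3 kcal/mol and a reaction energy of -29.8 kcal/mol on the same geometries.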